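Student: How does the acetyl group get from one end of this molecule to the other, and how high is the climb?

Tutor: Begin with what is drawn. The reactant is `C[C:5](=O)[C@@H:9](O)/[CH:2]=[CH:3]\N`. C5 is the carbonyl carbon of the acetyl group, and it is bonded to C9. C9 also bears a hydroxyl group and is joined to C2. C2 is doubly bonded to C3, and C3 bears the amino group. The product is `C[C:5](=O)[C@@H:3](N)/[CH:2]=[CH:9]/O`. There C5 sits on C3, next to the amino group, and the hydroxyl group on C9 now stands on a double bond. Reading the two drawings side by side gives the changes. C5-C3 forms. C9-C5 breaks. C9-C2 rises to a double bond, and C2-C3 drops to a single bond. The hydroxyl and amino groups stay where they are. At the transition state the reacting atoms C5, C9, C2 and C3 form a ring of four atoms.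

A forecaster who saw only these structures tried to say what happens next. The forecaster reasoned, mistakenly, that the amino group would make C3 a nucleophilic carbon, able to attack the carbonyl carbon C5; in an enamine the nucleophilic carbon is the far one, here C2. It reasoned that the hydroxyl group would steady positive character at C9 while the acetyl group departs. The forecaster concluded that bond making would come before bond breaking, and that the path would pass one saddle in two recognisable stages. The forecaster thought the four-membered arrangement would be awkward to reach, and it expected the substituents to ease the climb. The forecaster judged the exchange to be roughly thermoneutral, so it expected the transition state near the middle of the path.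

Now walk the path itself. Some conventions are needed: the level is B3LYP-D3(BJ)/def2-SVP in the gas phase and the energies are given in electronic energy, unless something else is named; a barrier is counted from the minimum at the reactant end of the path. Also, the charges are IAO charges and the bond orders are of Wiberg's kind, in the IAO basis.

Look at the top of the path, where C5 hangs between its old partner and its new one. 50% into the stretch of the path in which the bonds change, the electronic energy at B3LYP-D3(BJ)/def2-SVP in the gas phase stands at 66.5 kcal/mol above the minimum at the reactant end of the path; C5-C3 is 2.10 Å long (bond order 0.36), C9-C5 is 2.09 Å long (0.38). As to where the saddle sits, the blind forecast that the transition state would be central holds: judged by how far the bond changes have come, the transition state is central. On the sequence of the two bonds to C5: the forecast that C5-C3 would change before C9-C5 along the path has the numbers leaning against it: by bond order at the top, C9-C5 is further broken than C5-C3 is formed, which puts C9-C5 ahead, though not by enough on every measure for a firm call.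

Next, look near the product end, at what remains of the old bond and how the new one stands. 97% into the stretch of the path in which the bonds change, the electronic energy at B3LYP-D3(BJ)/def2-SVP in the gas phase stands at 27.5 kcal/mol above the minimum at the reactant end of the path; C5-C3 is 1.62 Å long (bond order 0.88), C9-C5 is 2.49 Å long (0.07). The blind forecast that the path would run in two stages does not hold: the path runs in one stage.

That leaves your second question, the height. The path's own top corresponds to a barrier in electronic energy above the minimum at the reactant end of the path at B3LYP-D3(BJ)/def2-SVP in the gas phase that comes to 66.5 kcal/mol. A single-point energy on the same geometries yields a barrier in electronic energy above the minimum at the reactant end of the path at ωB97M-V/def2-TZVP//B3LYP-D3(BJ)/def2-SVP in the gas phase that comes to 70.1 kcal/mol. For the height of the climb, the blind forecast of 33.0 kcal/mol for the barrier in electronic energy above the minimum at the reactant end of the path at B3LYP-D3(BJ)/def2-SVP in the gas phase lies 33.5 kcal/mol under the calculated value.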